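Question: for the rearrangement `Clc1cccc([C@@H:8]([C:9]#[CH:2])[O:4][CH:7]=[CH2:1])c1>>Clc1cccc([CH:8]=[C:9]=[CH:2][CH2:1][CH:7]=[O:4])c1`, how high is the barrier, and which numbers can carry that name?

Start with the groups around the reacting atoms. C8 bears the chlorophenyl ring, the ether oxygen O4 and the alkyne carbon C9. C2 is the terminal alkyne carbon and carries only hydrogen. O4 is joined to C7, and C7 to the methylene end C1. In the step C1-C2 forms and O4-C8 breaks. C7-O4 rises to a double bond, and so does C8-C9. C1-C7 drops to a single bond, and C9-C2 drops to a double bond. The reactant `C#C[C@@H](OC=C)c1cccc(Cl)c1` becomes the allenyl aldehyde `O=CCC=C=Cc1cccc(Cl)c1`, and the reacting atoms form a ring of six atoms at the transition state.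

The forecaster reasoned that C8 would take on partial radical or cationic character as its bond to oxygen loosens, and that the aryl ring would spread this character out. It expected the meta chlorine to count for little beside that. The barrier should therefore lie in the usual range of pericyclic rearrangements, somewhat reduced by the benzylic position. For the reaction energy, the forecaster thought the new carbonyl bond to be the main gain. It expected the allene to take back part of this gain, and it expected conjugation with the aryl ring to return some of that loss.

A convention comes before any energy: unless something else is named, an energy here is an electronic energy at ωB97M-V/def2-TZVP on geometries from B3LYP-D3(BJ)/def2-SVP in the gas phase, and a barrier is counted from the reactant at its lowest located minimum. For this saddle point the calculation gives a 30.1 kcal/mol barrier in electronic energy above the reactant at its lowest located minimum at ωB97M-V/def2-TZVP//B3LYP-D3(BJ)/def2-SVP in the gas phase. On the height of the climb, the blind forecast of 27.0 kcal/mol for the barrier in electronic energy above the reactant at its lowest located minimum at ωB97M-V/def2-TZVP//B3LYP-D3(BJ)/def2-SVP in the gas phase was 3.1 kcal/mol too low. The energy of the whole step is a reaction energy in electronic energy between the separate, relaxed molecules of the two sides at ωB97M-V/def2-TZVP//B3LYP-D3(BJ)/def2-SVP in the gas phase that comes to -25.8 kcal/mol. The blind forecast of -12.0 kcal/mol for the reaction energy in electronic energy between the separate, relaxed molecules of the two sides at ωB97M-V/def2-TZVP//B3LYP-D3(BJ)/def2-SVP in the gas phase was 13.8 kcal/mol too high.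

Now the kind of energy. With the vibrations at their ground level included, going from electronic energy to electronic energy with zero-point energy at B3LYP-D3(BJ)/def2-SVP in the gas phase lowers the barrier, counted from the reactant at its lowest located minimum, by 1.8 kcal/mol. The enthalpy of activation is the difference in enthalpy between the transition state and the reactant, that is, electronic energy with zero-point and thermal contributions. For it, going from electronic energy to enthalpy at B3LYP-D3(BJ)/def2-SVP in the gas phase lowers the barrier, counted from the reactant at its lowest located minimum, by 2.0 kcal/mol. Next, going from electronic energy to free energy (harmonic, 1 atm) at B3LYP-D3(BJ)/def2-SVP in the gas phase lowers the barrier, counted from the reactant at its lowest located minimum, by 1.4 kcal/mol. With the other treatment of low modes, going from electronic energy to free energy (low modes after Grimme, 1 atm) at B3LYP-D3(BJ)/def2-SVP in the gas phase lowers the barrier, counted from the reactant at its lowest located minimum, by 1.5 kcal/mol. At the other standard state the optimised structures yield a 28.7 kcal/mol barrier in free energy (harmonic, 1 M) above the reactant at its lowest located minimum at ωB97M-V/def2-TZVP//B3LYP-D3(BJ)/def2-SVP in the gas phase.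

Then the starting point of the count. Counting from where the path itself ends on the reactant side leaves a 29.5 kcal/mol barrier in electronic energy above the minimum at the reactant end of the path at ωB97M-V/def2-TZVP//B3LYP-D3(BJ)/def2-SVP in the gas phase.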